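Student: How close can someone come to the transition state of this ring opening when only the drawn structures are at hand?

Let us begin with what the forecaster could see. It had the reactant `C[C@H]1C[O:2][CH2:9][O:1]1`, the product `C[C@@H](C[OH:2])[O+:1]=[CH-:9]`, the list of bonds that change, and the method and medium. It saw no energy, no length and no bond order from the calculation.

The drawings already say a good deal. The reactant is a ring of five atoms in which C9 sits between the two oxygen atoms O1 and O2. In the step, C9-H9 breaks, O2-C9 breaks and O2-H9 forms. H9 moves from C9 to its neighbour O2, and the ring opens. O2 ends as a hydroxyl group on the chain, while C9 keeps its bond to O1 and one hydrogen.

From there the forecaster reasoned toward the barrier. It reasoned that two bonds at C9 would be given up and only one bond to oxygen would be won back. It expected some help from lone-pair donation of O1 to C9, yet it still expected a very costly product. The forecaster thought that the reverse step, the return of C9 into the bond between O2 and H9, should meet almost no barrier. The forward barrier should then lie close to the whole reaction energy, the forecaster concluded. By the same argument it expected a transition state that would look like the product. C9-H9 should be stretched beyond a normal bond, in the forecaster's view. The forecaster pictured O2-C9 as largely broken but still close enough that H9 could cross over.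

Now to the calculation. The path has a single stage. The reacting atoms C9, H9 and O2 form a ring of three atoms at the saddle point, where the calculation gives lengths of 1.19 Å for O2-H9 and 1.32 Å for C9-H9 and 2.06 Å for O2-C9 at the transition state. For scale, the calculation gives C9-H9 at 1.10 Å at the reactant end of the path and O2-C9 at 1.42 Å. A word on terms: by bond order is meant the Wiberg bond order in the IAO basis, by charge the IAO charge, at B3LYP-D3(BJ)/def2-SVP. On that measure, the three forming and breaking bonds have made 49% of their change in bond order on average at the transition state. The motion across the saddle point has a single imaginary frequency of 1302i cm-1, and within it O2-H9 makes up 59% of the stretching of the three forming and breaking bonds in the imaginary mode.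

For the energies a convention is needed: barriers are counted from the minimum at the reactant end of the path; unless something else is named they are given in electronic energy, in the gas phase, at ωB97M-V/def2-TZVP//B3LYP-D3(BJ)/def2-SVP. The calculation gives a barrier of 80.2 kcal/mol in electronic energy above the minimum at the reactant end of the path at ωB97M-V/def2-TZVP//B3LYP-D3(BJ)/def2-SVP in the gas phase. For the step as a whole it gives a reaction energy of 61.1 kcal/mol in electronic energy between the minima at the two ends of the path at ωB97M-V/def2-TZVP//B3LYP-D3(BJ)/def2-SVP in the gas phase. At this level the reverse barrier is higher, and the forward barrier thus further above the reaction energy, than the forecaster guessed.

The guesses can now be taken one by one. On the height of the climb, the blind forecast of 82.0 kcal/mol for the barrier in electronic energy above the minimum at the reactant end of the path at ωB97M-V/def2-TZVP//B3LYP-D3(BJ)/def2-SVP in the gas phase came out 1.8 kcal/mol too high, which counts as a hit. On the bond from carbon to the moving hydrogen, the blind forecast of 1.35 Å for C9-H9 at the transition state came out 0.03 Å too long, which counts as a hit. On the ring bond that opens, the forecast of 1.95 Å for O2-C9 came out 0.11 Å too short, which counts as a hit. On where the saddle point lies along the path, the blind forecast that the transition state would be late does not hold: the transition state is central.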